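`COC(=O)[C:7]1=[C:10](C)[N:2](C)[C:4](=[O:6])[C:8]1=[O:1]`

A methyl group sits on N2, another methyl group on C10 and a methyl ester group on C7 in the reaction as drawn, `COC(=O)[C:7]1=[C:10](C)[N:2](C)[C:4](=[O:6])[C:8]1=[O:1]>>COC(=O)[C:7](/[C:10](C)=[N:2]/C)=[C:8]=[O:1].[C-:4]#[O+:6]`. The step drawn here, read from left to right, is a loss of carbon monoxide from a pyrrole-2,3-dione to an imidoylketene. The reactant `COC(=O)[C:7]1=[C:10](C)[N:2](C)[C:4](=[O:6])[C:8]1=[O:1]` is a five-membered ring of one nitrogen and four carbons: N2, C4, C8, C7 and C10. C4 and C8 are neighbouring carbonyl carbons, C4 double-bonded to O6 and C8 double-bonded to O1; C4 is also bonded to N2, and C7 and C10 share the ring's carbon-carbon double bond. N2-C4 breaks and C4-C8 breaks, and C4 departs with O6 as carbon monoxide, `[C-:4]#[O+:6]`, drawn with a negative formal charge on C4, a positive one on O6 and a triple bond between them. The other product, `C/[N:2]=[C:10](\C)[C:7](=[C:8]=[O:1])C(=O)OC`, is open-chain. In it, N2-C10 rises to a double bond, C8-C7 rises to a double bond and C7-C10 drops to a single bond. C8 is bonded by double bonds to both C7 and O1. Every barrier here is an electronic energy at B3LYP-D3(BJ)/def2-SVP; a solvent model enters by single points alone, on the geometries optimised in the gas phase; barriers are heights above the reactant at its lowest located minimum. From a conductor-like polarizable continuum model of acetonitrile to the SMD (solvation model based on density) continuum model of acetonitrile this step's barrier goes from 55.3 kcal/mol to 56.7 kcal/mol; that makes a shift of +1.4 kcal/mol. Looking at all 245 counted steps of this class, the same change of model shifts the barrier by +1.6 kcal/mol in the median, and by +1.3 kcal/mol to +1.9 kcal/mol in eight of ten; this step belongs to those counted and lies within that span. If a further step of this class is in question, to get the barrier in the SMD model of acetonitrile, add 1.6 kcal/mol to the one in the conductor-like model of acetonitrile; the margin on that is 0.3 kcal/mol, the farthest that the span runs from its median; no error of a continuum model is in that margin, only the spread of the shift. Carried out on this step, the rule gives 55.3 kcal/mol plus 1.6 kcal/mol, that is 56.9 kcal/mol, while the SMD model of acetonitrile gives 56.7 kcal/mol, and that leaves 0.2 kcal/mol, inside the margin; had nothing been added, 1.4 kcal/mol would lie between the two.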